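We start with the step as drawn on the board: `Cl[C:1]([CH:2]=[C:6]=[O:7])=[O:3].COC[C:9](C)=[O:10]>>COC[C@:9]1(C)[O:3][C:1](Cl)=[CH:2][C:6](=[O:7])[O:10]1`. As drawn, from left to right, this step is a [4+2] cycloaddition of an alpha-oxoketene with a carbonyl compound to a 1,3-dioxin-4-one. Partner A is `[O:7]=[C:6]=[CH:2][C:1](=[O:3])Cl`, which bears C1, C2, O3, C6 and O7, and partner B is `COC[C:9](C)=[O:10]`, which bears C9 and O10.

The forecaster thought the two new bonds should form unevenly. Let us trace them with our fingers on the board. O3 is the carbonyl oxygen on C1, which also bears the chlorine. C2 links C1 to the ketene carbon C6, and C6 bears O7. In partner B, C9 bears O10, a methyl group and a methoxymethyl group. The bonds that form are O3-C9 and C6-O10. The drawn product holds a six-membered ring.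

The forecaster reasoned that C6 should be strongly electron-poor between its two cumulated double bonds. The chloroacyl group on C2 was thought to reinforce that. It expected O10 to be the natural nucleophilic end of partner B, with lone pairs pointing outward. It pictured O10 reaching in toward C6 as the most advanced contact. The forecaster judged O3 to be a weakly nucleophilic carbonyl oxygen. It thought C9 hindered by its methyl and methoxymethyl groups. It argued that C9 should become electrophilic only as density drains toward the forming C6-O10 bond. The forecaster concluded that O3-C9 should trail well behind. It expected C6-O10 to sit in a bonding range and O3-C9 to stay long.

For the barrier, it reasoned that partner A should be reactive toward a carbonyl partner. It thought the chlorine on C1 should lower the accepting orbital of partner A, and it thought the two groups on C9 should raise the donor ability of O10. The forecaster inferred a value for the barrier from these points. It reasoned that one advanced bond and one barely begun bond should put the overall progress between the extremes. It concluded that the transition state should be central.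

Now we open the calculation and go straight to the saddle point, which has a single imaginary frequency of 161i cm-1. How far apart are the reacting atoms there? The optimised structure has a C6-O10 distance of 1.74 Å at the transition state. The forecast of 1.85 Å for C6-O10 came out 0.11 Å too long, which counts as a hit. The calculation then places an O3-C9 distance of 2.29 Å. The forecast of 2.35 Å for O3-C9 came out 0.06 Å too long, which counts as a hit. Both contacts end as bonds of the product, with an O3-C9 distance of 1.46 Å at the product end of the path and a C6-O10 distance of 1.38 Å.

Distances alone leave us asking how far the bonding has come. By bond order is meant the Wiberg bond order in the IAO basis, by charge the IAO charge, at B3LYP-D3(BJ)/def2-SVP. On that measure the saddle point has a bond order of 0.47 for C6-O10 at the transition state and a bond order of 0.12 for O3-C9. C6-O10 stands at 48% of its change in bond order, and O3-C9 stands at 13% of its change in bond order. The two forming bonds have made 31% of their change in bond order on average. The blind forecast that the transition state would be central does not hold: the transition state is early.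

Which way does charge run between the two partners? Partner B has given up 0.29 e of charge at the transition state, and partner A has taken up 0.29 e of charge at the transition state. For the frontier orbitals, the gap from the HOMO of partner A to the LUMO of partner B at B3LYP-D3(BJ)/def2-SVP, 7.3 eV, is larger than the gap from the HOMO of partner B to the LUMO of partner A at B3LYP-D3(BJ)/def2-SVP, 4.2 eV.

We come to the energies, and here unless something else is named, an energy here is an enthalpy at ωB97X-D/def2-TZVP on geometries from B3LYP-D3(BJ)/def2-SVP in the gas phase, and a barrier is counted from the complex of the two partners. The step carries a -9.8 kcal/mol reaction energy in enthalpy between the minima at the two ends of the path at ωB97X-D/def2-TZVP//B3LYP-D3(BJ)/def2-SVP in the gas phase. How high is the saddle point? Keeping the structures of the saddle point and of the minima on both sides as B3LYP-D3(BJ)/def2-SVP gave them, the barrier in enthalpy above the complex of the two partners in the gas phase is 5.7 kcal/mol at B3LYP-D3(BJ)/def2-SVP, 9.6 kcal/mol at M06-2X/6-311+G(d,p), 8.3 kcal/mol at ωB97M-V/def2-TZVP, 7.1 kcal/mol at ωB97X-D/def2-SVP and 9.4 kcal/mol at ωB97X-D/def2-TZVP. The blind forecast of 15.0 kcal/mol for the barrier in enthalpy above the complex of the two partners at ωB97X-D/def2-TZVP//B3LYP-D3(BJ)/def2-SVP in the gas phase came out 5.6 kcal/mol too high.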